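Let's read the structures together: `C[C:4]1(C)[CH:9]=[CH:6][C:7](c2ccoc2)=[CH:5][S:3]1>>C[C:4](C)=[CH:9]/[CH:6]=[C:7](/c1ccoc1)[CH:5]=[S:3]`. What sits on the atoms that react? C4 is a saturated ring carbon with two methyl groups, and its ring neighbours are S3 and C9. C5, the other ring neighbour of S3, carries one hydrogen and is double-bonded to C7, and C7 bears the furan ring. Count the ring of the left-hand structure yourself: six atoms, with sulfur as the one heteroatom. Which bonds change between the two sides? S3-C4 breaks. S3-C5, C4-C9 and C6-C7 each rise to a double bond, and C9-C6 and C7-C5 each drop to a single bond. As drawn, from left to right, this step is a six-electron ring opening of a 2H-thiopyran, in which the bond from sulfur to the saturated ring carbon breaks, to an open-chain thiocarbonyl compound with a cis middle double bond.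

Now you want numbers for this step. The saddle point and the minima on both sides were optimised at B3LYP-D3(BJ)/def2-SVP in gas phase, and every other level you meet today is a single point on those geometries. Two questions are open. How high is the barrier at each level? And how far does each value lie from the one at the geometry's own level? Unless something else is named, an energy here is an electronic energy at B3LYP-D3(BJ)/def2-SVP in the gas phase and a barrier is counted from the reactant at its lowest located minimum.

Your reference value for the saddle point is a barrier of 24.6 kcal/mol at B3LYP-D3(BJ)/def2-SVP in the gas phase, in electronic energy, above the reactant at its lowest located minimum. Which value comes next? The calculation gives a barrier of 23.7 kcal/mol at B3LYP/6-31G(d)//B3LYP-D3(BJ)/def2-SVP in the gas phase, in electronic energy, above the reactant at its lowest located minimum. Right beside it you have a barrier of 23.9 kcal/mol at B3LYP-D3(BJ)/6-31G(d)//B3LYP-D3(BJ)/def2-SVP in the gas phase, in electronic energy, above the reactant at its lowest located minimum. Turn the page to another name, and the same saddle point shows a barrier of 30.3 kcal/mol at M06-2X/6-311+G(d,p)//B3LYP-D3(BJ)/def2-SVP in the gas phase, in electronic energy, above the reactant at its lowest located minimum. Two levels remain. The first of them returns a barrier of 30.1 kcal/mol at ωB97X-D/6-311+G(d,p)//B3LYP-D3(BJ)/def2-SVP in the gas phase, in electronic energy, above the reactant at its lowest located minimum. The remaining one returns a barrier of 31.4 kcal/mol at ωB97X-D/def2-TZVP//B3LYP-D3(BJ)/def2-SVP in the gas phase, in electronic energy, above the reactant at its lowest located minimum.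

Now the open-chain product. Your reference value here is a 12.7 kcal/mol reaction energy at B3LYP-D3(BJ)/def2-SVP in the gas phase, in electronic energy, between the reactant and the product, each at its lowest located minimum. Keep the same order of levels, and you begin with a 7.9 kcal/mol reaction energy at B3LYP/6-31G(d)//B3LYP-D3(BJ)/def2-SVP in the gas phase, in electronic energy, between the reactant and the product, each at its lowest located minimum. Next stands an 11.4 kcal/mol reaction energy at B3LYP-D3(BJ)/6-31G(d)//B3LYP-D3(BJ)/def2-SVP in the gas phase, in electronic energy, between the reactant and the product, each at its lowest located minimum. Then you read a 17.8 kcal/mol reaction energy at M06-2X/6-311+G(d,p)//B3LYP-D3(BJ)/def2-SVP in the gas phase, in electronic energy, between the reactant and the product, each at its lowest located minimum. The next entry is a 16.9 kcal/mol reaction energy at ωB97X-D/6-311+G(d,p)//B3LYP-D3(BJ)/def2-SVP in the gas phase, in electronic energy, between the reactant and the product, each at its lowest located minimum. You close this round with a 17.4 kcal/mol reaction energy at ωB97X-D/def2-TZVP//B3LYP-D3(BJ)/def2-SVP in the gas phase, in electronic energy, between the reactant and the product, each at its lowest located minimum.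

So what separates each barrier from the reference value? Take the levels in the same order once more. To begin, in electronic energy in the gas phase, the change from B3LYP-D3(BJ)/def2-SVP to B3LYP/6-31G(d)//B3LYP-D3(BJ)/def2-SVP moves the barrier, counted from the reactant at its lowest located minimum, by 0.9 kcal/mol: the two values count as about the same. Beside that, in electronic energy in the gas phase, the change from B3LYP-D3(BJ)/def2-SVP to B3LYP-D3(BJ)/6-31G(d)//B3LYP-D3(BJ)/def2-SVP moves the barrier, counted from the reactant at its lowest located minimum, by 0.7 kcal/mol: the two values count as about the same. Next, in electronic energy in the gas phase, the change from B3LYP-D3(BJ)/def2-SVP to M06-2X/6-311+G(d,p)//B3LYP-D3(BJ)/def2-SVP raises the barrier, counted from the reactant at its lowest located minimum, by 5.7 kcal/mol. Then, in electronic energy in the gas phase, the change from B3LYP-D3(BJ)/def2-SVP to ωB97X-D/6-311+G(d,p)//B3LYP-D3(BJ)/def2-SVP raises the barrier, counted from the reactant at its lowest located minimum, by 5.5 kcal/mol. Lastly, in electronic energy in the gas phase, the change from B3LYP-D3(BJ)/def2-SVP to ωB97X-D/def2-TZVP//B3LYP-D3(BJ)/def2-SVP raises the barrier, counted from the reactant at its lowest located minimum, by 6.8 kcal/mol.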